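`[CH:7]#[N+:1][S-:3].[CH2:2]=[CH2:9]`

How much does the barrier of this ring closure depend on the level of theory?

Start with the bonds. C7-C2 forms and S3-C9 forms. C7-N1 drops to a double bond, and C2-C9 drops to a single bond. The whole reaction reads `[CH:7]#[N+:1][S-:3].[CH2:2]=[CH2:9]>>[CH:7]1=[N:1][S:3][CH2:9][CH2:2]1`. In `[CH:7]#[N+:1][S-:3]`, C7 carries one hydrogen and is joined to N1, and N1 is joined to S3. N1 bears a formal positive charge and S3 a formal negative one. The partner `[CH2:2]=[CH2:9]` offers its two carbons, C2 and C9. C7 bonds to C2 and S3 bonds to C9, so a five-membered ring closes, running through C7, N1, S3, C9 and C2. The product `C1=NSCC1` carries no formal charges as drawn.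

The saddle point and the minima on both sides were optimised at B3LYP-D3(BJ)/def2-SVP. Every other level here is a single point on those geometries. That leaves three questions. How high is the barrier where the geometries were found? What does the reaction energy come to there? And what do the other levels give on these same structures?

One convention comes ahead of any energy: barriers are counted from the separated molecules; unless something else is named they are given in electronic energy, in the gas phase, at B3LYP-D3(BJ)/def2-SVP.

Begin with the level of the geometries. The calculation gives a 3.4 kcal/mol barrier in electronic energy above the separated molecules at B3LYP-D3(BJ)/def2-SVP in the gas phase. For the reaction as a whole, it finds a reaction energy in electronic energy between the separate, relaxed molecules of the two sides at B3LYP-D3(BJ)/def2-SVP in the gas phase that comes to -48.1 kcal/mol.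

Now keep the structures and turn to PBE0-D3(BJ)/def2-TZVP. These single points yield a 3.6 kcal/mol barrier in electronic energy above the separated molecules at PBE0-D3(BJ)/def2-TZVP//B3LYP-D3(BJ)/def2-SVP in the gas phase. The reaction as a whole comes out with a reaction energy in electronic energy between the separate, relaxed molecules of the two sides at PBE0-D3(BJ)/def2-TZVP//B3LYP-D3(BJ)/def2-SVP in the gas phase that comes to -57.3 kcal/mol. What is the shift in the barrier? Going from B3LYP-D3(BJ)/def2-SVP to PBE0-D3(BJ)/def2-TZVP//B3LYP-D3(BJ)/def2-SVP, in electronic energy in the gas phase, moves the barrier, counted from the separated molecules, by 0.2 kcal/mol, which counts as about the same.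

One level remains, again on the same geometries. Here the calculation arrives at a 7.7 kcal/mol barrier in electronic energy above the separated molecules at ωB97M-V/def2-TZVP//B3LYP-D3(BJ)/def2-SVP in the gas phase. For the reaction as a whole, there is a reaction energy in electronic energy between the separate, relaxed molecules of the two sides at ωB97M-V/def2-TZVP//B3LYP-D3(BJ)/def2-SVP in the gas phase that comes to -54.7 kcal/mol. And the shift in the barrier this time? Going from B3LYP-D3(BJ)/def2-SVP to ωB97M-V/def2-TZVP//B3LYP-D3(BJ)/def2-SVP, in electronic energy in the gas phase, raises the barrier, counted from the separated molecules, by 4.3 kcal/mol.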